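Bonds to make and break in `CC[C:4](=[CH2:3])[N-:2][N+:9]#[C:6]C>>CC[C:4]1=[N:2][N:9]=[C:6](C)[CH2:3]1`: C6-C3 is the one new bond, and no bond is lost outright. The step drawn here, read from left to right, is a 1,5-electrocyclisation of an N-vinyl nitrile imine.

Notes on the reactant, `[CH2:3]=[C:4](CC)[N-:2][N+:9]#[C:6]C`: it is open-chain, with no ring anywhere, and the atoms that matter run in a sequence of five: C3, C4, N2, N9, C6. C3 is the methylene end of that chain, a carbon with two hydrogens, tied to C4 by a double bond. C4 carries the ethyl group and is joined to N2 by a single bond. N2 carries the negative formal charge and no hydrogen. N9, its neighbour, carries the positive formal charge and no hydrogen either. N2-N9 is drawn as a single bond on both sides of the arrow. N9 is tied to C6 by a triple bond, and C6 carries the methyl group. The two formal charges sit on neighbouring nitrogens, and the molecule as a whole is neutral. The two ends of the chain, C3 and C6, are the atoms that have to meet.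

Now the drawn changes. C4-C3 drops to a single bond. N2-C4 rises to a double bond. C6-N9 goes from triple to double as drawn. C6-C3 forms and closes the chain.

The product, `CC[C:4]1=[N:2][N:9]=[C:6](C)[CH2:3]1`, is a five-membered ring of three carbons and two adjacent nitrogens, with no formal charges left. Its two double bonds are N2-C4 and C6-N9, and C3 is now a ring methylene between C4 and C6.

Barriers from the reactant at its lowest located minimum, in electronic energy, in the gas phase, on geometries optimised at B3LYP-D3(BJ)/def2-SVP. From B3LYP/def2-SVP to B3LYP-D3(BJ)/def2-SVP this step's barrier goes from 19.0 kcal/mol to 17.8 kcal/mol: by -1.2 kcal/mol. The 100 steps of its class computed alike show -1.5 kcal/mol in the median for that change, eight of ten between -2.0 kcal/mol and -0.7 kcal/mol: this step lies inside that span. In eight of ten or more of these steps the class's median, added to the barrier at B3LYP/def2-SVP, gave the barrier at B3LYP-D3(BJ)/def2-SVP to within 0.8 kcal/mol: on a next step of the class computed alike allow for that much. For this step too the sum came within the allowance: 17.5 kcal/mol, 0.3 kcal/mol from its barrier at B3LYP-D3(BJ)/def2-SVP; with nothing added the two barriers lie 1.2 kcal/mol apart; this step is one of the 100 steps counted.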